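Two bonds have to be made in `C[C:5]#[N+:1][O-:7].COC[C:3]#[N:4]>>COC[c:3]1[o:7][n:1][c:5](C)[n:4]1`: C5-N4 and O7-C3.

The step drawn here, read from left to right, is a 1,3-dipolar cycloaddition of a nitrile oxide to a nitrile.

What are the two reactants? The left-hand molecule is the nitrile oxide `C[C:5]#[N+:1][O-:7]`, a chain of C5, N1 and O7 with a triple bond C5-N1, a positive formal charge on N1 and a negative one on O7. The right-hand molecule is the nitrile `COC[C:3]#[N:4]`, with a triple bond N4-C3.

What sits at the reacting atoms? C5 carries a methyl group. C3 carries a methoxymethyl group, whose methylene end is the atom bonded to C3.

What does the product look like, and is any bond gone? The product `COC[c:3]1[n:4][c:5](C)[n:1][o:7]1` is an oxadiazole, a ring of five atoms in the order O7, N1, C5, N4, C3. Every pair of atoms bonded on the left is still bonded in it, and it carries no formal charges. Both triple bonds, C5-N1 and N4-C3, are double bonds of this ring.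

Reaction energies are differences between the separate, relaxed molecules of the two sides; the two levels differ in how the energy is computed, not in the structures: the geometries are those of B3LYP-D3(BJ)/def2-SVP; electronic energies in the gas phase are used throughout. From B3LYP-D3(BJ)/def2-SVP to ωB97M-V/def2-TZVP this step's reaction energy goes from -55.6 kcal/mol to -59.4 kcal/mol, a shift of -3.8 kcal/mol. Within the class, over 66 counted steps, shifts run from -5.3 kcal/mol to -3.6 kcal/mol in eight cases of ten, with a median of -4.7 kcal/mol; this step, one of those counted, lies inside that span. With a further step of this class in hand, the reaction energy at ωB97M-V/def2-TZVP is estimated as the one at B3LYP-D3(BJ)/def2-SVP less 4.7 kcal/mol, usually to within 1.1 kcal/mol, as far as that span reaches from the median; such a margin covers the move from one level to the other and says nothing of the error left at the second. This step by the rule: -55.6 kcal/mol less 4.7 kcal/mol comes to -60.3 kcal/mol; the calculation at ωB97M-V/def2-TZVP has -59.4 kcal/mol, a gap of 0.9 kcal/mol, inside the margin.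

How often such an estimate holds was counted on some computed cases of the class; for further cases it may hold less often.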